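The ring in which the bonds change in `CO[C:6]([O:1][CH2:4][C:3](c1cccc(Cl)c1)=[CH2:9])=[S:5]>>CO[C:6](=[O:1])[S:5][CH2:9][C:3](c1cccc(Cl)c1)=[CH2:4]` has six atoms at the saddle point, O1, C4, C3, C9, S5 and C6, in a chair. The step drawn here, read from left to right, is a concerted [3,3] rearrangement of an O-allylic thiono compound to the S-allylic thiolo compound. The reactant is built on a chain of six atoms with S5 at one end and C9 at the other. S5 is a sulfur atom doubly bonded to C6 and has no other neighbour. C6 is singly bonded to the oxygen O1, which links it to the methylene carbon C4. C4 is bonded to C3, and C3 and C9 are the two carbons of an alkene, with C9 as its terminal methylene. C4 and C9 each carry two hydrogens, and C3 carries none. Two groups stand on this chain: a methoxy group on C6, and on C3 a benzene ring with a chlorine meta to the point of attachment. No atom of either structure bears a formal charge as drawn. One bond forms, S5-C9, and one breaks, O1-C4. S5-C6 drops to a single bond, and C6-O1 rises to a double bond. At the other end of the chain, C3-C9 drops to a single bond, and C4-C3 rises to a double bond. In the product, O1 is a carbonyl oxygen on C6, S5 is a bridging sulfur between C6 and the methylene carbon C9, and C4 is the new terminal methylene. Measured from the reactant at its lowest located minimum, the two barriers share one level, B3LYP-D3(BJ)/def2-SVP, which also gave geometries and harmonic frequencies; the gas counts as ideal, 1 atm, 298.15 K; in this class one molecule passes through the saddle point. From electronic to Gibbs free energy a barrier adds three changes: zero-point energy, thermal enthalpy, and entropy times minus the temperature. In free energy the barrier of this step reads 24.5 kcal/mol, in electronic energy 25.4 kcal/mol: they differ by the correction, -0.9 kcal/mol. -0.9 kcal/mol is the median correction over 236 of the class's steps, and -1.6 kcal/mol to -0.1 kcal/mol holds four in five of them; the step told here lies inside that range. For a further step of the class: its electronic barrier less 0.9 kcal/mol, margin 0.8 kcal/mol: enough in at least four of five counted steps. Applied here the rule yields 24.5 kcal/mol, the calculation 24.5 kcal/mol; that leaves 0.0 kcal/mol, which is inside the margin.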